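On seeing `[CH2:9]=[NH+:6][CH2-:7].COc1cccc([C:4]#[CH:8])c1>>COc1cccc([C:4]2=[CH:8][CH2:9][NH:6][CH2:7]2)c1`, the forecaster thought that the left-hand molecule should act as the donor through its high-lying filled orbital. The step drawn here, read from left to right, is a 1,3-dipolar cycloaddition of an azomethine ylide to an alkyne. Partner A is `[CH2:9]=[NH+:6][CH2-:7]`, which bears N6, C7 and C9, and partner B is `[CH:8]#[C:4]c1cccc(OC)c1`, which bears C4 and C8.

Let us read the drawing slowly before we go on with that reasoning. In partner A, N6 carries a formal plus charge and stands between C9 and C7, and C7 carries the formal minus charge. C9 is joined to N6 by a double bond, C7 by a single bond. In partner B, the triple bond runs between C4 and C8. C8 is the terminal carbon with its hydrogen, and C4 bears the aryl ring with its methoxy group. On the right of the arrow two new bonds have closed, C9-C8 and C7-C4, and the five atoms C4, C8, C9, N6 and C7 make a ring. As drawn, C9-N6 drops to a single bond, and C8-C4 ends as the double bond of that ring.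

Now back to the forecaster. It reasoned that the terminal carbon C8 should carry the larger coefficient in the empty orbital of partner B, so C9-C8 should be further advanced at the transition state. The aryl ring on C4 was expected to stand in the way of C7. That ring should also stabilise any partial charge gathering on C4, so C7-C4 should trail and stay the longer of the two. The forecaster reasoned that the step should be strongly exergonic, because a pi bond and a charge-separated partner A would give way to two sigma bonds and a neutral ring. It concluded that the transition state should come early, with both forming bonds still beyond covalent distances. The forecaster assumed that the free-energy barrier from the complex should come largely from tightening that complex into the ordered ring-forming geometry.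

We leave all of that on the board and turn to the calculation, geometry before energy. The optimised saddle point has a single imaginary frequency of 272i cm-1. How far apart are the reacting carbons there? The structure has a C9-C8 distance of 2.43 Å at the transition state. The forecast of 2.20 Å for C9-C8 came out 0.23 Å too short. For the other pair of carbons, the calculation has a C7-C4 distance of 2.62 Å. The forecast of 2.45 Å for C7-C4 came out 0.17 Å too short. The finished ring has a C9-C8 distance of 1.51 Å at the product end of the path and a C7-C4 distance of 1.52 Å. Turning to the motion at the saddle point, C9-C8 makes up 67% of the stretching of the two forming bonds in the imaginary mode, while C7-C4 makes up 33% of the stretching of the two forming bonds in the imaginary mode.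

How far have the bonds come? We need a measure for that, and here bond orders are Wiberg bond orders in the IAO basis and charges are IAO charges, at B3LYP-D3(BJ)/def2-SVP. The saddle point has C9-C8 with a bond order of 0.23 at the transition state and C7-C4 with a bond order of 0.15. The bonds already present in the partners stand at C9-N6 with a bond order of 1.33, N6-C7 with a bond order of 1.40 and C8-C4 with a bond order of 2.61. C9-C8 has covered 20% of the way to its product bond order, and C7-C4 has covered 14% of the way to its product bond order. The two forming bonds have made 17% of their change in bond order on average, with a synchronicity of 0.81 at the transition state. Along the path the bonds change in one stage. As to where on the path the saddle point stands, the blind forecast that the transition state would be early holds: the saddle point is early.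

What has happened to the electrons by then? Between the two partners, partner A has given up 0.17 e of charge at the transition state, and partner B has taken up 0.17 e of charge at the transition state. For the separate partners we have the HOMO of partner A at -4.3 eV at B3LYP-D3(BJ)/def2-SVP and the LUMO of partner B at -1.0 eV at B3LYP-D3(BJ)/def2-SVP. The gap from the HOMO of partner B to the LUMO of partner A at B3LYP-D3(BJ)/def2-SVP, 6.3 eV, is larger than the gap from the HOMO of partner A to the LUMO of partner B at B3LYP-D3(BJ)/def2-SVP, 3.3 eV.

That leaves the energies, and we fix our convention: unless something else is named, an energy here is a free energy (low modes after Grimme, 1 atm) at ωB97M-V/def2-TZVP on geometries from B3LYP-D3(BJ)/def2-SVP in the gas phase and a barrier is counted from the complex of the two partners. Shaping partner A for the saddle point takes 4.0 kcal/mol of electronic energy to distort partner A into its transition-state shape at B3LYP-D3(BJ)/def2-SVP in the gas phase. Partner B needs 4.8 kcal/mol of electronic energy to distort partner B into its transition-state shape at B3LYP-D3(BJ)/def2-SVP in the gas phase. Once shaped, the two meet with an electronic interaction energy of -10.1 kcal/mol between the two distorted partners at the transition state at B3LYP-D3(BJ)/def2-SVP in the gas phase. Over the whole step the calculation gives a reaction energy of -77.0 kcal/mol at ωB97M-V/def2-TZVP//B3LYP-D3(BJ)/def2-SVP in the gas phase, in free energy (low modes after Grimme, 1 atm), between the minima at the two ends of the path. And the climb itself? In the calculation, on the geometries optimised at B3LYP-D3(BJ)/def2-SVP, the saddle point's and those of the minima on both sides, the barrier in free energy (low modes after Grimme, 1 atm) above the complex of the two partners in the gas phase comes to 4.8 kcal/mol at B3LYP-D3(BJ)/def2-SVP, 5.9 kcal/mol at M06-2X/6-311+G(d,p), 3.5 kcal/mol at PBE0-D3(BJ)/def2-SVP, 6.8 kcal/mol at ωB97X-D/6-311+G(d,p) and 6.1 kcal/mol at ωB97M-V/def2-TZVP. The blind forecast of 11.0 kcal/mol for the barrier in free energy (low modes after Grimme, 1 atm) above the complex of the two partners at ωB97M-V/def2-TZVP//B3LYP-D3(BJ)/def2-SVP in the gas phase came out 4.9 kcal/mol too high.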